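Three bonds have to be made and two broken in `C/[CH:3]=[CH:7]\Br.N#Cc1cccc([C:9](=[O:4])[O:8][OH:5])c1>>C[C@@H:3]1[C@H:7](Br)[O:5]1.N#Cc1cccc([C:9]([OH:4])=[O:8])c1`: C3-O5, C7-O5 and H5-O4 form, while O5-H5 and O5-O8 break. As drawn, from left to right, this step is an epoxidation of an alkene by a peracid (the Prilezhaev reaction).

Take the drawing atom by atom. The alkene `C/[CH:3]=[CH:7]\Br` has C3 and C7 joined by the double bond, and each of the two carbons carries one hydrogen. The methyl group stands on C3 and the bromine on C7. In the peracid `N#Cc1cccc([C:9](=[O:4])[O:8][OH:5])c1`, a chain runs from C9 through O8 and O5 to H5, O4 is double-bonded to C9, and a cyano group stands on the benzene ring, meta to that chain. O5 is the outer oxygen of the chain. It is the atom handed over: it leaves O8, gives up H5 and ends up bonded to both C3 and C7. C3-C7 drops to a single bond. The new product `C[C@H]1O[C@H]1Br` holds a three-membered ring, with the methyl group on one ring carbon and the bromine on the other.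

On the acid side, H5 starts on O5 and ends on O4. O8-C9 rises to a double bond and C9-O4 drops to a single bond. O4 is then the hydroxyl oxygen of the acid that remains, `N#Cc1cccc([C:9](=[O:8])[OH:4])c1`, and O8 is its carbonyl oxygen.

What the drawing leaves open is the path itself. The bond orders are of Wiberg's kind, in the IAO basis and the charges are IAO charges. The setting, unless another is named: electronic energy, B3LYP-D3(BJ)/def2-SVP, the gas phase; a barrier is measured from the complex of the two partners.

Look at O5-O8 and at the two contacts from O5, C3-O5 and C7-O5: at 23% of the stretch of the path in which the bonds change the electronic energy at B3LYP-D3(BJ)/def2-SVP in the gas phase is 15.9 kcal/mol above the complex of the two partners, with C3-O5 at 2.15 Å (bond order 0.18), C7-O5 at 2.34 Å (0.14), H5-O4 at 1.67 Å (0.13), O5-H5 at 1.00 Å (0.73), O5-O8 at 1.68 Å (0.72).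

Where does the transition state lie? The transition state lies at 39% of the stretch of the path in which the bonds change. Judged by how far the bond changes have come at the transition state, 27% on average (under 40% early, over 60% late), the transition state is early; the per cent of the stretch says where it lies on the way, which is another measure. The calculation finds a barrier above the complex of the two partners, in electronic energy at B3LYP-D3(BJ)/def2-SVP in the gas phase that comes to 18.4 kcal/mol. Right beside it stands a barrier above the complex of the two partners, in electronic energy at ωB97M-V/def2-TZVP//B3LYP-D3(BJ)/def2-SVP in the gas phase that comes to 27.3 kcal/mol.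

Which bonds have come further at the transition state? O5-O8 is further along than O5-H5 at the transition state, and at the transition state, H5-O4 is less advanced than C3-O5.

Do the bonds change together or one after the other? Along the path O5-O8 changes before C7-O5, and along the path C3-O5 changes before H5-O4.

What of H5, the atom that has to pass from O5 to O4? Along the path H5-O4 and O5-H5 change together. The path has a single stage.

Look again at C7-O5 and at O5-H5, the two bonds on O5 with the most open at the start: at 100% of the stretch of the path in which the bonds change the electronic energy at B3LYP-D3(BJ)/def2-SVP in the gas phase is 27.0 kcal/mol below the complex of the two partners, with C3-O5 at 1.46 Å (bond order 0.90), C7-O5 at 1.69 Å (0.81), H5-O4 at 1.01 Å (0.69), O5-H5 at 1.59 Å (0.16), O5-O8 at 2.32 Å (0.02). At 100% of that stretch the path is not yet at its end: the energy there lies 32.4 kcal/mol above the minimum at the product end of the path. For the whole step the calculation gives a reaction energy between the minima at the two ends of the path, in electronic energy at B3LYP-D3(BJ)/def2-SVP in the gas phase that comes to -59.4 kcal/mol.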